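`CC(=O)[N-:6]/[N+:8](C)=[N:3]/C1CC1.C[CH:9]=[CH2:5]`

An acetyl group sits on the anionic nitrogen N6, a methyl group on the cationic nitrogen N8 and a cyclopropyl group on N3, while on the alkene a methyl group sits on C9 and the other end, C5, is a methylene: `CC(=O)[N-:6]/[N+:8](C)=[N:3]/C1CC1.C[CH:9]=[CH2:5]>>CC(=O)[N:6]1[N:8](C)[N:3](C2CC2)[CH2:5][C@@H:9]1C`. As drawn, from left to right, this step is a 1,3-dipolar cycloaddition of an azimine to an alkene. In the azimine, N8 stands between N6 and N3 and carries a double bond to N3. The alkene partner is propene, with its double bond between C5 and C9. As drawn, N3 bonds to the methylene end and N6 to the methyl-bearing end, and N3-C5 and N6-C9 are the two new bonds. N3-N8 drops to a single bond, and C5-C9 drops to a single bond. The formal charges on N6 and N8 are gone in the product, which is a neutral five-membered ring of three nitrogens in a row, N6, N8 and N3, closed by C5 and C9. C9 is a stereocentre in the product, drawn with one configuration.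

No structure was relaxed in a solvent model: each such model acts on the gas-phase geometries as they are; as its zero a barrier has the separated molecules; the barriers told here are electronic energies, all at B3LYP-D3(BJ)/def2-SVP. For this step the calculation gives a barrier of 6.7 kcal/mol in the gas phase and of 8.7 kcal/mol in a conductor-like polarizable continuum model of toluene: a change of +2.0 kcal/mol. Among the steps counted for the class, 203 in all, the median shift of the barrier is +2.3 kcal/mol; eight of ten lie between +1.0 kcal/mol and +3.5 kcal/mol; this step is one of the counted; it lies within that span. With a further step of the class in view, add 2.3 kcal/mol to the value in the gas phase, and the result estimates that step's barrier in the conductor-like model of toluene; that estimate has a margin of 1.3 kcal/mol, the span's greatest distance from the median; no error of a continuum model is in that margin, only the spread of the shift; at 1.3 kcal/mol the margin is over half of the median's 2.3 kcal/mol: the rule says which way the barrier shifts rather than how far. Carried out on this step, the rule gives 6.7 kcal/mol plus 2.3 kcal/mol, that is 9.0 kcal/mol; the barrier computed in the conductor-like model of toluene is 8.7 kcal/mol; the gap, 0.3 kcal/mol, lies inside the margin; without the 2.3 kcal/mol of the rule the gap is 2.0 kcal/mol.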